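`CC(=O)[C:8]#[N+:2][O-:3].C=CC[CH:9]=[CH2:4]`

I start with the bonds. C8-C4 forms. O3-C9 forms. These two new bonds join `CC(=O)[C:8]#[N+:2][O-:3]` and `C=CC[CH:9]=[CH2:4]` into `C=CC[C@H:9]1[CH2:4][C:8](C(C)=O)=[N:2][O:3]1`. The reacting atoms C8, N2, O3, C9 and C4 form a ring of five atoms at the transition state. C4-C9 drops to a single bond, and C8-N2 drops from a triple to a double bond. The acetyl group stays on C8. The allyl group stays on C9. The second vinyl end of the alkene partner takes no part.

Now the question. How high is the barrier? And what do I mean by that word, for one saddle point? I need a convention before any number. Here it is: barriers are counted from the separated molecules; unless something else is named they are given in electronic energy, in the gas phase, at ωB97M-V/def2-TZVP//B3LYP-D3(BJ)/def2-SVP.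

In that convention I get a barrier of 9.5 kcal/mol in electronic energy above the separated molecules at ωB97M-V/def2-TZVP//B3LYP-D3(BJ)/def2-SVP in the gas phase. That is my reference number.

What happens when I change the kind of energy? I go one kind at a time. Zero-point energy is the next thing to add, and going from electronic energy to electronic energy with zero-point energy at B3LYP-D3(BJ)/def2-SVP in the gas phase moves the barrier, counted from the separated molecules, by 0.6 kcal/mol, which counts as about the same. Then the thermal terms: going from electronic energy to enthalpy at B3LYP-D3(BJ)/def2-SVP in the gas phase moves the barrier, counted from the separated molecules, by 0.3 kcal/mol, which counts as about the same. With them the calculation arrives at a barrier of 9.8 kcal/mol in enthalpy above the separated molecules at ωB97M-V/def2-TZVP//B3LYP-D3(BJ)/def2-SVP in the gas phase.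

Now free energy. Here going from electronic energy to free energy (harmonic, 1 atm) at B3LYP-D3(BJ)/def2-SVP in the gas phase raises the barrier, counted from the separated molecules, by 12.0 kcal/mol. The climb comes out as a barrier of 21.5 kcal/mol in free energy (harmonic, 1 atm) above the separated molecules at ωB97M-V/def2-TZVP//B3LYP-D3(BJ)/def2-SVP in the gas phase.

What about the soft vibrations? The treatment after Grimme lets the entropy of each vibration lie between that of a harmonic oscillator and that of a free rotor, moving toward the rotor as the vibration gets softer, while zero-point energy and enthalpy remain harmonic. With this treatment I find a barrier of 22.5 kcal/mol in free energy (low modes after Grimme, 1 atm) above the separated molecules at ωB97M-V/def2-TZVP//B3LYP-D3(BJ)/def2-SVP in the gas phase.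

Next the standard state. I go back to the harmonic count and change only the standard state. This yields a barrier of 19.6 kcal/mol in free energy (harmonic, 1 M) above the separated molecules at ωB97M-V/def2-TZVP//B3LYP-D3(BJ)/def2-SVP in the gas phase. With both changes made, the computed value is a barrier of 20.6 kcal/mol in free energy (low modes after Grimme, 1 M) above the separated molecules at ωB97M-V/def2-TZVP//B3LYP-D3(BJ)/def2-SVP in the gas phase.

One question is left. From where do I count? The two partners form a complex on their way to the saddle point. That complex is a second possible zero. Seen from it, the same saddle point stands at a barrier of 12.7 kcal/mol in electronic energy above the complex of the two partners at ωB97M-V/def2-TZVP//B3LYP-D3(BJ)/def2-SVP in the gas phase. In free energy the complex as zero leads to a barrier of 14.5 kcal/mol in free energy (harmonic, 1 M) above the complex of the two partners at ωB97M-V/def2-TZVP//B3LYP-D3(BJ)/def2-SVP in the gas phase.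

How far apart do the two zeros lie at the level of the geometry? There, counted from the complex of the two partners the barrier in electronic energy at B3LYP-D3(BJ)/def2-SVP in the gas phase is 5.6 kcal/mol higher than counted from the separated molecules. The depth of the complex is no sharp number here: in a double-zeta basis close partners borrow each other's basis functions, and that lowers both the complex and the transition state by a few kcal/mol against the separated molecules.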